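A: Every bond present at the start is present at the end, and the atoms keep their partners throughout, with the end drawn exactly as the start is drawn.

B: Then only the shape of each molecule is at stake. The step, each time, is a turn about the bond linking two aromatic rings, through the flat form.

A: Where do the figures for this set come from?

B: The neural network potential OrbMol v2 gave energies and geometries.

A: Begin with `c1ccc(-c2[c:7](-[c:4]3ccccc3)[c:9](-[c:1]3[cH:8]cc(c[c:6]3OC)OC)[c:5]([CH3:3])[nH]2)cc1`, molecule A. It is a pyrrole whose C9 is bonded to C1 of a benzene ring. That ring holds a further methoxy group on the carbon opposite C1, and the pyrrole nitrogen keeps its hydrogen.

B: What sits on each side of the axis?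

A: Around C9-C1 of molecule A, C6 bears a methoxy group, C8 bears a hydrogen, C5 bears a methyl group and C7 bears an aryl ring. The ring on C7 is a phenyl ring, joined through C4, and another phenyl ring sits on the carbon between C7 and the pyrrole nitrogen.

B: Going through the plane brings C5 of molecule A past C8 and C7 past C6. The twist of one ring against the other of molecule A moves from about 55° through 4° in the transition structure to about 60°.

A: Which atoms meet along the way?

B: Where C5 of molecule A passes C8, H3···H8 closes to 2.01 Å at the transition state. A turn about C7-C4 of molecule A comes with the motion.

A: Now `[c:17]1(-[c:10]2[c:12](-[c:14]3[cH:15]ccc[c:16]3OC)[n:11]c[nH]2)ccc(c(c1)O)OC`, molecule B. It is an imidazole whose C12 is bonded to C14 of a benzene ring. The ring on C10 enters through C17 and carries a hydroxy group and a methoxy group on adjacent carbons.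

B: And beside its axis?

A: Next to the axis of molecule B, N11 is bare, C10 bears an aryl ring, C15 bears a hydrogen and C16 bears a methoxy group.

B: Going through the plane brings C10 of molecule B past C15 and N11 past C16. The angle between the two ring planes of molecule B goes from about 60° in the first minimum to 1° at the saddle point and to about 60° in the second minimum. Where C10 of molecule B passes C15, the nearest approach is C17···H15 at 2.33 Å. A turn about C17-C10 of molecule B comes with the motion.

A: Last comes `c1sc(n[c:22]1-[c:26]1[n:19]([c:21](nn1)[CH3:18])-[c:20]1[cH:24]cc(c[c:25]1OC)OC)N`, molecule C. It is a triazole whose N19 is bonded to C20 of a benzene ring, and here the axis runs from a ring nitrogen to a ring carbon. The remaining triazole nitrogens are adjacent to each other.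

B: What hangs on that ring?

A: Next to the axis of molecule C, C21 bears a methyl group, C26 bears an aryl ring, C25 bears a methoxy group and C24 bears a hydrogen. The ring on C26 is a thiazole, joined through C22, with an amino group on the carbon between its sulfur and its nitrogen.

B: At the transition state C21 of molecule C faces C24 and C26 faces C25. In the first minimum the twist of one ring against the other of molecule C is about 65°, at the transition state 7°, in the second minimum about 65°. At the transition state, where C21 of molecule C meets C24, H18···H24 is down to 1.91 Å. A turn about C26-C22 of molecule C comes with the motion.

A: With the neighbours read, how do the barriers rank?

B: Gas-phase electronic energy is meant, measured from the first minimum.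

A: The pyrrole path gives a barrier of 14.4 kcal/mol for molecule A. The imidazole path gives a 6.3 kcal/mol barrier for molecule B. The triazole path passes through a saddle point 22.9 kcal/mol above the start for molecule C.

B: One starting conformer of each molecule was followed.

A: Where does each step end?

B: The second minimum of molecule A sits 2.9 kcal/mol above the first. End minus start of molecule B is 0.3 kcal/mol, too little to call one the lower. The step of molecule C ends 3.1 kcal/mol above its start.

A: Each molecule has one computed transition state here, and more may exist.

B: Then the ranking can be stated.

A: The barriers rise in the order molecule B, molecule A, molecule C.

B: Look again at the drawings: a pyrrole, an imidazole and a triazole, each with its own substituents.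

A: These are different molecules, so a gap in barrier need not come from the axis alone.

B: And what stands behind the energies?

A: The potential imitates ωB97M-V/def2-TZVPD.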